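Two bonds have to be made and none broken outright in `[CH:5]#[N+:8][O-:2].C1CC[C:7](=[S:6])CC1>>C1CC[C:7]2(CC1)[O:2][N:8]=[CH:5][S:6]2`: C5-S6 forms between the carbon end of the dipole and the sulfur of the thiocarbonyl group, and O2-C7 forms between the oxygen end of the dipole and the thiocarbonyl carbon. The molecule that holds C5 is a nitrile oxide in which C5 bears one hydrogen and no other substituent. C5 is triply bonded to N8, which carries the formal positive charge, and N8 is singly bonded to O2, which carries the formal negative charge. The other molecule is a thioketone: C7 is doubly bonded to S6 and is a member of a saturated ring of six carbons, where a methylene group stands on each side of it. On the way to the product, C5-N8 drops to a double bond, S6-C7 drops to a single bond, and both formal charges disappear. The new ring has five atoms, C5 now bears sulfur, and C7 bears both oxygen and sulfur while it remains in the six-carbon ring. We have computed 34 reactions of this reaction's class ourselves and counted them into a card (the numbers of one class's reactions, counted together); as drawn, each of them is a 1,3-dipolar cycloaddition of a nitrile oxide to a thiocarbonyl group; without exception they pair a nitrile oxide with thioformaldehyde, a thioaldehyde whose thioformyl group stands on a saturated carbon or an aromatic ring, or a thioketone; they have 5 to 10 non-hydrogen atoms in all. At ωB97M-V/def2-TZVP//B3LYP-D3(BJ)/def2-SVP in the gas phase, all energies are electronic; a barrier counts from the separated molecules. From 0.9 kcal/mol to 5.2 kcal/mol run the middle eight tenths of the card's barriers; the median of all is 2.5 kcal/mol. How far the median of the others carries as an estimate, the members show: left out in turn and given it, they are missed by 1.2 kcal/mol on the mean; for 79% of them it lies within two kcal/mol. The estimate for this reaction is 2.5 kcal/mol: the median of the members beside it. This reaction's own calculation finds a barrier of 6.0 kcal/mol. Among the card's barriers this one lies over the upper end of the span that holds eight of ten. 3.5 kcal/mol too low: so the estimate came out, a miss larger than the card's mean error of 1.2 kcal/mol. At the saddle point, C5-S6: between 2.45 Å and 2.55 Å in eight of ten of the card's reactions, 2.49 Å by the card's estimate, 2.46 Å in the calculation; O2-C7: between 2.28 Å and 2.46 Å in eight of ten of the card's reactions, 2.36 Å by the card's estimate, 2.36 Å in the calculation.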